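At the reactant end of the path stands a single molecule, `COC(=O)[CH2:4][CH2:2][S@:8](C)=[O:1]`, with all of its bonds as drawn. A methyl ester is attached to C4, C4 is joined to the methylene carbon C2, and C2 is joined to the sulfur S8 of a methyl sulfoxide, whose oxygen is O1. C4 also carries the hydrogen H4. The products are the acrylate `[CH2:2]=[CH:4]C(=O)OC` and the sulfenic acid `C[S:8][OH:1]`, and a comparison of the two sides fixes what has to happen. H4-C4 breaks. H4-O1 forms. C2-S8 breaks. C4-C2 rises to a double bond, and S8-O1 drops to a single bond. The five reacting atoms O1, S8, C2, C4 and H4 make up a ring in the transition state, so the hydrogen is passed on within one molecule.

The drawn structures leave several matters open. Does the hydrogen leave C4 at the same pace at which it arrives at O1? Where on the path does the transition state lie? How high is the barrier? And how do the atoms stand when the bond changes come to their end?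

Two conventions are needed for what comes next. For the bonds, by bond order is meant the Wiberg bond order in the IAO basis, by charge the IAO charge. For the energies, energies are given in electronic energy at B3LYP-D3(BJ)/def2-SVP in the gas phase, unless something else is named, and a barrier is counted from the minimum at the reactant end of the path.

The place to look on the way up is the hydrogen between its two partners, together with the link from carbon to sulfur. The calculation finds that at 24% of the stretch of the path in which the bonds change the electronic energy at B3LYP-D3(BJ)/def2-SVP in the gas phase is 12.5 kcal/mol above the minimum at the reactant end of the path, with H4-O1 at 1.45 Å (bond order 0.24), H4-C4 at 1.20 Å (0.64), C2-S8 at 2.14 Å (0.68).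

The question of the hydrogen's two bonds is settled by the calculation directly: along the path H4-C4 and H4-O1 change together. In detail, H4-C4 is half changed at 30% of the stretch of the path in which the bonds change, and H4-O1 is half changed at 31% of that stretch. For the third bond the corresponding mark is a separate statement: C2-S8 is half changed at 45% of that stretch.

As for the top of the path, the calculation shows that the transition state lies at 32% of that stretch. There, at the transition state, H4-C4 and H4-O1 are about equally far along, and at the transition state, C2-S8 is less advanced than H4-C4. In the classification used for such saddle points, judged by how far the bond changes have come, the transition state is central. Regarding the profile as a whole, the path has a single stage.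

The height of this point is the next matter. On the path itself the calculation gives a 16.1 kcal/mol barrier in electronic energy above the minimum at the reactant end of the path at B3LYP-D3(BJ)/def2-SVP in the gas phase. With single-point energies on the same geometries it gives a 25.3 kcal/mol barrier in electronic energy above the minimum at the reactant end of the path at ωB97M-V/def2-TZVP//B3LYP-D3(BJ)/def2-SVP in the gas phase. Both values belong to the same saddle-point geometry, and this review of the case does not decide between them.

What remains is the product end, where the acrylate and the sulfenic acid are the two fragments to look at, along with the separation of C2 from S8 and of H4 from C4. According to the calculation, at 98% of the stretch of the path in which the bonds change the electronic energy at B3LYP-D3(BJ)/def2-SVP in the gas phase is 5.3 kcal/mol above the minimum at the reactant end of the path, with H4-O1 at 0.98 Å (bond order 0.81), H4-C4 at 2.01 Å (0.05), C2-S8 at 2.78 Å (0.13).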